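Which bonds change in the step `C[Se@@:8](=[O:9])[C:5](C)(C)[CH2:3]c1ccco1>>C[Se:8][OH:9].C[C:5](C)=[CH:3]c1ccco1`, and where does its barrier stand among the steps of its class?

The step drawn here, read from left to right, is a selenoxide syn elimination.

H3-O9 has to form, while H3-C3 and C5-Se8 have to break: H3 passes from C3 to O9, and C5 parts from Se8. In the reactant `C[Se@@:8](=[O:9])[C:5](C)(C)[CH2:3]c1ccco1`, Se8 carries a methyl group, the doubly bound O9 and C5, and its configuration is drawn. C5 bears two methyl groups besides Se8 and C3. C3 is a methylene carbon: it holds H3, a second hydrogen and a furan ring, joined at the ring carbon next to the ring oxygen. The step gives two molecules. One is `C[Se:8][OH:9]`, in which Se8 holds its methyl group and a singly bound O9, and O9 holds the former H3. The other is the alkene `C[C:5](C)=[CH:3]c1ccco1`, in which C3-C5 rises to a double bond, with two methyl groups on C5 and the furan ring and one hydrogen on C3.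

The structures are the gas-phase ones throughout, and a solvent model is laid on them in single-point calculations; every barrier is taken from the reactant at its lowest located minimum; all barriers rest on electronic energies from B3LYP-D3(BJ)/def2-SVP. From a conductor-like polarizable continuum model of acetonitrile to the SMD (solvation model based on density) continuum model of acetonitrile this step's barrier goes from 17.5 kcal/mol to 16.6 kcal/mol, a shift of -0.9 kcal/mol with the change of model. Across the 148 steps counted in this class, the shift of the barrier has -0.4 kcal/mol as its median and -0.7 kcal/mol to -0.1 kcal/mol as the span of eight in ten; this step is not one of the counted; it lies below that span. If a further step of this class is in question, the estimate of the barrier in the SMD model of acetonitrile is the value in the conductor-like model of acetonitrile less 0.4 kcal/mol, plus or minus 0.3 kcal/mol, the span's greatest distance from the median; what the margin covers is the shift's spread among the counted steps, not a model's error; at 0.3 kcal/mol the margin is over half of the median's 0.4 kcal/mol: the rule says which way the barrier shifts rather than how far. With this step's own numbers the rule reads 17.5 kcal/mol less 0.4 kcal/mol, or 17.1 kcal/mol, and the calculation in the SMD model of acetonitrile has 16.6 kcal/mol; the two lie 0.5 kcal/mol apart, outside the margin; without the 0.4 kcal/mol of the rule the gap is 0.9 kcal/mol. On the same geometries the more reliable ωB97M-V/def2-TZVP puts this step's gas-phase barrier 8.3 kcal/mol higher than B3LYP-D3(BJ)/def2-SVP does.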